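Let us start with what stands on the board. In `N[CH-:5][NH+:3]=[CH2:2]` the methylene end, C2, is doubly bonded to N3, which carries a hydrogen and the formal positive charge. On its other side N3 is joined to C5, and C5 carries a hydrogen, an amino group and the formal negative charge. In `C[CH2:1][C:8]#N` C1 carries a methyl group and is bonded to C8, the carbon of the cyano group. Now we look at `C[CH2:1][CH2:2][NH:3][CH:5](N)[C:8]#N`. The cyano group stands on C5, next to the amino group, and C1 is bonded to C2. Two bonds form and one breaks: C5-C8 and C2-C1 are the new bonds, C1-C8 is lost, and C2-N3 drops to a single bond.

We take the saddle point of this step, where the reacting atoms form a ring of five atoms, and the minima on both sides, all optimised at B3LYP-D3(BJ)/def2-SVP in the gas phase. Every other level here is a single point on those geometries. That leaves two questions for us. How high is the barrier at the geometry's own level? And what do the other levels give for this same saddle point?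

Unless something else is named, an energy here is an electronic energy at B3LYP-D3(BJ)/def2-SVP in the gas phase, and a barrier is counted from the separated molecules. For this step the calculation gives a 36.0 kcal/mol barrier in electronic energy above the separated molecules at B3LYP-D3(BJ)/def2-SVP in the gas phase. Next on our list comes a 42.3 kcal/mol barrier in electronic energy above the separated molecules at B3LYP/def2-SVP//B3LYP-D3(BJ)/def2-SVP in the gas phase. With another functional and another basis set, we write down a 41.2 kcal/mol barrier in electronic energy above the separated molecules at M06-2X/def2-TZVP//B3LYP-D3(BJ)/def2-SVP in the gas phase. A third functional on that same basis set brings a 40.1 kcal/mol barrier in electronic energy above the separated molecules at ωB97M-V/def2-TZVP//B3LYP-D3(BJ)/def2-SVP in the gas phase.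

How far does each of these stand from the geometry's own level? We begin with the dispersion term: at B3LYP-D3(BJ)/def2-SVP, in electronic energy, the D3(BJ) dispersion term lowers the barrier, counted from the separated molecules, by 6.3 kcal/mol. For the second functional on our list, set against B3LYP-D3(BJ)/def2-SVP, M06-2X/def2-TZVP//B3LYP-D3(BJ)/def2-SVP raises the barrier, counted from the separated molecules, by 5.3 kcal/mol, both in electronic energy in the gas phase. And for the third, set against B3LYP-D3(BJ)/def2-SVP, ωB97M-V/def2-TZVP//B3LYP-D3(BJ)/def2-SVP raises the barrier, counted from the separated molecules, by 4.1 kcal/mol, both in electronic energy in the gas phase.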